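The 2-furyl member: `N#C[C:7]1(C#N)[CH2:6][N:1]1c1ccco1>>N#C[C-:7](C#N)[N+:1](c1ccco1)=[CH2:6]`. The 3-cyanophenyl member: `N#Cc1cccc([N:1]2[CH2:6][C:7]2(C#N)C#N)c1>>N#Cc1cccc([N+:1](=[CH2:6])[C-:7](C#N)C#N)c1`. Read from left to right, both reactions drawn here are of one class: each is a ring opening of an aziridine to an azomethine ylide.

One change separates the two structures: the group on N1, a furan ring joined through its carbon next to the ring oxygen in the 2-furyl member, and a benzene ring with a cyano group meta to the carbon bearing N1 in the 3-cyanophenyl member. The rest of the drawing is identical. Each reactant is a three-membered ring of N1, C6 and C7. C6 is a methylene carbon bonded to N1 and C7. C7 bears two cyano groups and is bonded to N1 and C6. N1 has three single bonds, to C6, to C7 and to the varied group.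

In both members C7-C6 breaks, and no new bond forms between separate atoms. N1-C6 rises to a double bond. N1-C7 is drawn single on both sides. The varied group sits directly on N1, next to both ends of the breaking bond, and N1 keeps its three neighbours. The cyano group of the 3-cyanophenyl member is further off, out on the benzene ring. Each product is an open-chain azomethine ylide: N1 has a formal plus charge and C7 a formal minus charge, with the two cyano groups still on C7, and C6 is now a terminal methylene end.

A barrier means, for both members, the height above the reactant at its lowest located minimum; two barriers that lie 1.0 kcal/mol or less apart count as too close to call; both media are asked on one set of geometries, optimised in the gas phase; every barrier below is an electronic energy at B3LYP-D3(BJ)/def2-SVP. The 2-furyl member's barrier stands at 26.7 kcal/mol and the 3-cyanophenyl member's at 25.2 kcal/mol in the gas phase; the 3-cyanophenyl member's is the lower by 1.5 kcal/mol. The 2-furyl member comes to a barrier of 24.1 kcal/mol in a conductor-like polarizable continuum model of acetonitrile, the 3-cyanophenyl member to one of 23.0 kcal/mol; between the two lies a gap of 1.1 kcal/mol, the 3-cyanophenyl member being the lower. The barriers move by -2.6 kcal/mol for the 2-furyl member and by -2.2 kcal/mol for the 3-cyanophenyl member between the gas phase and the conductor-like model of acetonitrile; with its sign, as the 3-cyanophenyl member's barrier less the 2-furyl member's, the gap reads -1.5 kcal/mol and then -1.1 kcal/mol: a move of 0.4 kcal/mol. For the 90 pairs counted in this class, which 50 reactions make up, barriers move by 2.1 kcal/mol in the median, gaps by 0.2 kcal/mol, each taken without its sign; in eight of ten pairs the gap moves by 0.4 kcal/mol at most; of the 16 pairs whose gap is called in the gas phase, the order is kept in the conductor-like model of acetonitrile by 14, turned round by none and too close to call for 2; this pair is one of those counted. As for a further pair of this class, take the gap in the gas phase as the estimate of the gap in the conductor-like model of acetonitrile, usually to within 0.4 kcal/mol; the barriers themselves move at least twice as far: 2.1 kcal/mol in the median against 0.2 kcal/mol; none of these numbers says how accurate the continuum model is. For this pair the gap's move is 0.4 kcal/mol: within the 0.4 kcal/mol of eight in ten; the pair's order holds: the 3-cyanophenyl member has the lower barrier in the gas phase and in the conductor-like model of acetonitrile.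

How often such an estimate holds was counted on some computed cases of the class; for further cases it may hold less often.

Outside that comparison, on the same geometries, the more reliable ωB97M-V/def2-TZVP gives gas-phase barriers of 34.5 kcal/mol for the 2-furyl member and 33.4 kcal/mol for the 3-cyanophenyl member.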